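`FC(F)[CH2:8][OH:5].CC[N:1]=[C:6](C)C>>FC(F)[CH:8]=[O:5].CC[NH:1][CH:6](C)C`

`FC(F)[CH2:8][OH:5].C[C:6](C)=[N:1]c1cccc(Cl)c1>>FC(F)[CH:8]=[O:5].C[CH:6](C)[NH:1]c1cccc(Cl)c1`

Read from left to right, both reactions drawn here are of one class: each is an uncatalysed transfer of two hydrogens from an alcohol to an imine.

One change between the two drawings: the group on N1 is ethyl in the ethyl member and 3-chlorophenyl in the 3-chlorophenyl member. That group sits directly on N1, and N1 is a reacting atom: it gains the bond to the former H5. In the ethyl member, N1 carries the methylene carbon of the ethyl group. In the 3-chlorophenyl member, N1 carries a carbon of a benzene ring, and the chlorine stands on the ring two ring bonds away from that carbon, further off from the reacting atoms.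

The rest is common to both members. The alcohol is a difluoroethanol: C8 carries O5, H8, a second hydrogen and a difluoromethyl group, and O5 carries H5. The imine has a double bond between N1 and C6, and C6 carries two methyl groups.

Two bonds break, H8-C8 and O5-H5, and two form, H8-C6 and H5-N1. H8 ends up on C6 and the former H5 on N1. C8-O5 rises to a double bond and C6-N1 drops to a single bond.

The products are the same aldehyde in both members, with C8 doubly bonded to O5 and still holding its difluoromethyl group, and a secondary amine. In that amine, N1 carries the former H5, an isopropyl group built on C6, and the ethyl or 3-chlorophenyl group it started with.

No lower barrier is named where the two lie within 1.0 kcal/mol; the energies in both media rest on the geometries optimised in the gas phase; for either member a barrier is the height above the separated molecules; the numbers compared are electronic energies at B3LYP-D3(BJ)/def2-SVP.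

In the gas phase the barrier is 13.3 kcal/mol for the ethyl member and 16.4 kcal/mol for the 3-chlorophenyl member, a gap of 3.1 kcal/mol with the ethyl member as the lower.

The barriers in a conductor-like polarizable continuum model of acetonitrile are 14.9 kcal/mol for the ethyl member and 18.1 kcal/mol for the 3-chlorophenyl member: the ethyl member has the lower barrier, by 3.2 kcal/mol.

The change from the gas phase to the conductor-like model of acetonitrile moves the ethyl member's barrier by +1.6 kcal/mol and the 3-chlorophenyl member's by +1.7 kcal/mol; the gap between the two, counted as the 3-chlorophenyl member's barrier less the ethyl member's, changes from +3.1 kcal/mol to +3.2 kcal/mol, by 0.1 kcal/mol.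

Across 192 counted pairs of 189 reactions in this class, a single barrier moves by a median of 1.3 kcal/mol, the gap of a pair by a median of 0.3 kcal/mol, signs left aside; eight of ten gaps stay within 0.7 kcal/mol; of the 103 pairs with a called gap in the gas phase the order is the same in the conductor-like model of acetonitrile for 79, the other way round for none and too close to call for 24; this pair is among those counted.

Should a further pair of this class come up, take the gap in the gas phase as the estimate of the gap in the conductor-like model of acetonitrile, usually to within 0.7 kcal/mol; against a gap's 0.3 kcal/mol, a barrier's own median move is 1.3 kcal/mol: twice as much or more; what is counted is what the change of medium does to a pair's gap, not the error of the continuum model.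

Worked on this pair: a move of 0.1 kcal/mol, within the allowance of 0.7 kcal/mol; the pair's order holds: the ethyl member has the lower barrier in the gas phase and in the conductor-like model of acetonitrile.

How often such an estimate holds was counted on some computed cases of the class; for further cases it may hold less often.

With the geometries unchanged, a better level, ωB97M-V/def2-TZVP, gives gas-phase barriers of 25.0 kcal/mol for the ethyl member and 28.9 kcal/mol for the 3-chlorophenyl member.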